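What does the step `Cc1nc(-c2c[nH]c([CH:9]=[O:1])c2)cs1.CC1=C(C)N(C)[C:6]N1C.CO>>Cc1nc(-c2c[nH]c([C@@H:9]([O-:1])[c:6]3n(C)c(C)c(C)[n+]3C)c2)cs1.CO` require at its reacting atoms, and how high is its barrier?

C9 is the formyl carbon of the substrate: it carries one hydrogen and O1, and it is bonded to a carbon of the pyrrole ring, next to the ring nitrogen that bears a hydrogen. The same ring also bears a methyl-substituted thiazole ring. C6 is the carbene carbon of the tetramethylimidazolylidene. It stands between two ring nitrogens, and each of these carries a methyl group. Methanol is the third reactant.

As drawn, the step is an addition of an N-heterocyclic carbene to an aldehyde, with methanol beside the oxygen.

C9-C6 forms as a new bond, and C9-O1 falls to a single bond. In the product, O1 bears a negative formal charge and the ring of C6 a positive one.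

The forecaster was shown the drawings, the bonds that change, the method and what was asked, but no number. The forecaster reasoned that the carbene should be very electron rich, with the ring methyl groups adding to the donation from its two nitrogens. It reasoned that the pyrrole nitrogen would donate into the formyl group and make C9 a poorer electrophile. The forecaster argued that charge separation should be costly in the gas phase. It thought that a methanol contact on the carbene carbon would have to weaken and add to the barrier. The forecaster expected methanol near O1 to stabilise the developing alkoxide. The forecaster inferred its barrier from these opposing effects. It reasoned that a weakly favoured adduct should give a transition state fairly late in charge development. The forecaster expected the forming bond to be clearly longer than a normal single bond.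

The calculated saddle point has C9-C6 at 2.08 Å at the transition state, set beside a C9-C6 distance of 1.56 Å at the product end of the path. The blind guess of 2.05 Å for C9-C6 at the transition state was 0.03 Å too short.

GFN2-xTB supplied the bond orders, of Wiberg's kind. The same structure shows a C9-C6 bond order of 0.39 at the saddle and a C9-O1 bond order of 1.52.

Now the energy. Barriers are counted from the starting minimum, in gas-phase electronic energy; at the reactant end the molecules form one complex. The energies and geometries were obtained with a neural network potential, OrbMol v2. The potential imitates ωB97M-V/def2-TZVPD. Each electronic energy carries a correction from a small network taught on similar steps at the potential's target DFT level. This step has an activation barrier of 10.1 kcal/mol. The blind guess of 9.0 kcal/mol for the barrier proved 1.1 kcal/mol too low. The answer closes with an energy of reaction of -0.3 kcal/mol between the two end minima, with the products together as one complex. The start is one located arrangement of the partners, in one conformer, which need not be the lowest. A hydrogen bond that is not drawn joins a hydroxyl hydrogen of the methanol to O1 at all three points. The drawing leaves out a hydrogen bond from a hydrogen on nitrogen to a hydroxyl oxygen of the methanol, present at all three points.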